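The drawing `CC(C)[C@@H:3]1[C:6](=O)[CH:5]=[C:4]1C(F)(F)F>>CC(C)/[CH:3]=[C:4](\C(F)(F)F)[CH:5]=[C:6]=O` puts an isopropyl group on C3 and a trifluoromethyl group on C4. As drawn, from left to right, this step is an electrocyclic ring opening of a cyclobutenone to a vinylketene.

The reactant, `CC(C)[C@@H:3]1[C:6](=O)[CH:5]=[C:4]1C(F)(F)F`, is a four-membered ring made of carbon alone. Going round it, C3 is joined to C6, C6 to C5, C5 to C4, and C4 back to C3. C3 is the one saturated ring carbon, a stereocentre that holds a hydrogen beside its isopropyl group. Its neighbour C4 holds the trifluoromethyl group and no hydrogen, and it is double-bonded to C5. C5 holds a single hydrogen. C6 is the ketone carbon, with its oxygen and no hydrogen, and it lies between C3 and C5. The isopropyl group therefore sits on a ring atom joined directly to both the carbonyl carbon and the carbon with the trifluoromethyl group.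

C6-C3 breaks, and the ring opens. C4-C3 rises to a double bond. C5-C4 drops to a single bond. C6-C5 rises to a double bond. The product, `CC(C)/[CH:3]=[C:4](/[CH:5]=[C:6]=O)C(F)(F)F`, is an open chain with two new double bonds. C3 is now an alkene carbon with its hydrogen and isopropyl group, and the stereocentre is gone. C6 now bears only C5 and its oxygen, as the ketene carbon. The new double bond at C3 and C4 is drawn with the isopropyl group and the trifluoromethyl group on the same side.

Counted from the reactant at its lowest located minimum: electronic energies, gas phase, geometries from B3LYP-D3(BJ)/def2-SVP throughout. This step's barrier reads 25.9 kcal/mol at B3LYP-D3(BJ)/def2-SVP and 24.3 kcal/mol at B3LYP-D3(BJ)/def2-TZVP, a move by -1.6 kcal/mol. The class's own record, 578 steps computed alike: a median move of -1.3 kcal/mol, eight of ten from -2.1 kcal/mol to -0.7 kcal/mol: this step lies inside that span. For a next step of this class computed alike: add the class's median to the barrier at B3LYP-D3(BJ)/def2-SVP and allow for 0.8 kcal/mol: so near the sum came to the barrier at B3LYP-D3(BJ)/def2-TZVP in eight of ten or more of these steps. Held against this step: the sum, 24.6 kcal/mol, lies 0.3 kcal/mol from the barrier at B3LYP-D3(BJ)/def2-TZVP, 24.3 kcal/mol: inside the allowance.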